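Start with the ring: at the saddle point the reacting atoms form a ring of six atoms, and the shape is endo, with acetoxymethyl as the reference group. Which atoms these are comes from the reaction as drawn: `Cl[C:6]([CH:1]=[CH2:7])=[CH2:9].CC(=O)OC[CH:2]=[O:5]>>CC(=O)OC[C@H:2]1[CH2:7][CH:1]=[C:6](Cl)[CH2:9][O:5]1`.

Left side. In `[CH2:7]=[CH:1][C:6](=[CH2:9])Cl`, C6 carries the chlorine and has two carbon neighbours, C1 and C9. C6 is double-bonded to the methylene end C9, and C1 is double-bonded to the methylene end C7. In `CC(=O)OC[CH:2]=[O:5]`, the aldehyde carbon C2 carries the acetoxymethyl group and is double-bonded to O5. Right side: `CC(=O)OC[C@H:2]1[CH2:7][CH:1]=[C:6](Cl)[CH2:9][O:5]1` has a ring of six atoms as drawn, running C2, C7, C1, C6, C9, O5, with the chlorine still on C6 and the acetoxymethyl group still on C2.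

Two bonds form: C7-C2 and C9-O5. C2-O5 drops to a single bond; C7-C1 drops to a single bond; C6-C9 drops to a single bond; C1-C6 rises to a double bond.

As drawn, from left to right, this step is a hetero-Diels-Alder reaction of a diene with a heterodienophile.

The saddle point and the minima on both sides were optimised at B3LYP-D3(BJ)/def2-SVP. Every other level here is a single point on those geometries. What is open: how high is the barrier at each level, how far apart are the numbers, and what does the reaction energy come to at each?

One convention for these notes: unless something else is named, an energy here is an electronic energy at B3LYP-D3(BJ)/def2-SVP in the gas phase and a barrier is counted from the separated molecules.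

Shifts come first. The first single point keeps the functional and swaps the basis set. There, with B3LYP-D3(BJ)/def2-SVP as the reference, B3LYP-D3(BJ)/6-31G(d)//B3LYP-D3(BJ)/def2-SVP gives a barrier, counted from the separated molecules, that is 1.4 kcal/mol lower, in electronic energy in the gas phase. The second single point keeps the basis set and swaps the functional. Here, with B3LYP-D3(BJ)/def2-SVP as the reference, ωB97X-D/def2-SVP//B3LYP-D3(BJ)/def2-SVP gives a barrier, counted from the separated molecules, that is 3.3 kcal/mol higher, in electronic energy in the gas phase.

Now the barriers themselves, in the same order, starting from the level of the geometry. The calculation gives a 19.5 kcal/mol barrier above the separated molecules, in electronic energy at B3LYP-D3(BJ)/def2-SVP in the gas phase. The basis-set swap leaves an 18.1 kcal/mol barrier above the separated molecules, in electronic energy at B3LYP-D3(BJ)/6-31G(d)//B3LYP-D3(BJ)/def2-SVP in the gas phase. The functional swap leaves a 22.8 kcal/mol barrier above the separated molecules, in electronic energy at ωB97X-D/def2-SVP//B3LYP-D3(BJ)/def2-SVP in the gas phase.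

Then the far end of the path, with the product against the two starting molecules, taking the levels in that same order. The computed value to note down is a reaction energy that comes to -28.8 kcal/mol between the separate, relaxed molecules of the two sides, in electronic energy at B3LYP-D3(BJ)/def2-SVP in the gas phase. Next comes a reaction energy that comes to -29.7 kcal/mol between the separate, relaxed molecules of the two sides, in electronic energy at B3LYP-D3(BJ)/6-31G(d)//B3LYP-D3(BJ)/def2-SVP in the gas phase. The last entry for these notes is a reaction energy that comes to -34.4 kcal/mol between the separate, relaxed molecules of the two sides, in electronic energy at ωB97X-D/def2-SVP//B3LYP-D3(BJ)/def2-SVP in the gas phase.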